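Bonds forming and breaking come first, and here is the whole step to read them from: `CN(C)C[C@H]1CCOc2ccc(Cl)cc2[C:5]1=[O:6].[IrH+:4]1<-2<-3<-4<-5(<-[c]6([c]5([c-]2(C)[c]3([c]46C)C)C)C)<-[NH:3](CC[O:7]1)C>>CN(C)C[C@H]1CCOc2ccc(Cl)cc2[C@H:5]1[OH:6].[Ir+:4]<-1<-2<-3<-45([O:7]CC[N:3]5C)<-[c]5(C)[c-]1(C)[c]2(C)[c]3(C)[c]54C`. In the drawing C5-H4 and O6-H3 form while Ir4-H4 and N3-H3 break. The neural network potential OrbMol v2 supplied structures and energies. At the start Ir4 holds pentamethylcyclopentadienyl and an amino alkoxide. What happens here is the reduction of a carbonyl group by an iridium hydride and the amine bound beside it.

Now to read the drawing slowly. On the metal side, N3 and O7 are both bonded to Ir4 and joined by an ethylene bridge, N3 also holds a methyl group and H3, and H4 sits directly on Ir4. On the organic side, C5 is the ketone carbon, double-bonded to O6 and part of a ring fused to a chlorinated benzene ring. That same ring contains an ether oxygen on the benzene ring, and the carbon beside C5 is a stereocentre carrying a dimethylaminomethyl group. In the product, C5 has become a second stereocentre in a secondary alcohol, and N3 sits on Ir4 as an amido nitrogen with its methyl group and the ethylene bridge intact.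

The drawing leaves a few things open, and I want to ask them one at a time. Does the complex carry a net charge? The charges drawn on the metal and on its ring cancel, and the complex is neutral. Do the partners drift apart at either end? At the start and at the end the two drawn molecules make up a single complex. How do they sit against each other? In the arrangement computed, the aromatic ring on C5 faces the ring ligand of Ir4. How far have the two hydrogens travelled at the top? At the saddle point the hydride lies nearer to carbon than to the metal but still bridges both, and the proton is on the move.

On to the geometry. Ir4-H4 goes from 1.59 Å at the outset to 1.96 Å at the top, and N3-H3 runs from 1.02 Å at the outset to 1.14 Å at the top. C5-H4 is 1.22 Å at the top and 1.09 Å at the finish, and at the finish O6-H3 reads 0.97 Å. The saddle-point length of O6-H3 is left out, as the method fixes it less well. What happens to the carbonyl along the way? O6-C5 is 1.22 Å at the outset, 1.33 Å at the top and 1.42 Å at the finish. How does the metal hold N3 and O7? Ir4-N3 is 2.17 Å at the outset, 2.11 Å at the top and 1.93 Å at the finish. Ir4-O7 reads 2.01 Å at the top, against 2.08 Å at the outset and 2.00 Å at the finish. Do N3, H3 and O6 line up at the top? At the top the angle N3-H3-O6 comes to 168°.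

Last, the energies. OrbMol v2 aims to copy ωB97M-V/def2-TZVPD; a small network trained at that level on like steps corrected its electronic energies. Zero-point energy is not part of the electronic energies, while a hydrogen moves in this step. Counting starts at the first minimum, in gas-phase electronic energy. Getting over the top takes a barrier that comes to 17.1 kcal/mol. One conformer and arrangement of the partners was followed, and a lower one is not ruled out. Where does the finish land? The end lies at -0.5 kcal/mol against the start, which counts as level. Only this step of the cycle was calculated.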